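What could be seen in advance, and what could not? The forecaster had the two reactants, `N[C:9](O)=[O:8]` and `C[O:6][CH2:7]C`, the product `C[O:6][C@:9](N)(O)[O:8][CH2:7]C`, and the list of bonds that change. It had no length, no energy and no bond order of the saddle point.

The drawn structures say this much. O6-C9 forms, C7-O8 forms, and C7-O6 breaks. C9-O8, drawn double in the reactant, drops to a single bond in the product. The four reacting atoms make a ring of four, and the two reactants give one molecule.

What did the forecaster make of that? The forecaster pictured C7 held between the two oxygens, much like a saturated carbon in a displacement. It reasoned that such an alkyl transfer in a small ring should be costly, because the oxygen lone pairs and the carbonyl pi system could not both overlap with the migrating carbon. The forecaster judged the amino and hydroxyl groups on C9 to make that carbon a poor electrophile, and it thought the ether oxygen only a weak nucleophile. The forecaster argued that no good leaving group and no stabilisation of charge would be at hand. The forecaster concluded that the barrier should be high. It reasoned that the product trades a strong double bond for two single bonds, so the step should cost some energy. The forecaster inferred that the transition state would be late. It expected the breaking C7-O6 bond to be stretched and the forming C7-O8 bond to be slightly shorter than it.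

What has to be known first is the geometry. The calculation gives 1.51 Å for O6-C9 and 2.19 Å for C7-O8 and 2.06 Å for C7-O6 at the transition state. For the two bonds at the migrating carbon, C7-O8 at the transition state, 2.19 Å, is longer than C7-O6, 2.06 Å.

Lengths alone do not tell how far a bond has changed, and for that a definition is needed: the charges are IAO charges and the bond orders are of Wiberg's kind, in the IAO basis, at B3LYP-D3(BJ)/def2-SVP on the data set's geometries. How far has each of the three come? On the bond to the carbonyl carbon, O6-C9 has made 78% of its change in bond order at the transition state. At the migrating carbon, C7-O6 has made 63% of its change in bond order, and C7-O8 has made 39% of its change in bond order. For the ring as a whole, on average the three forming and breaking bonds stand at 60% of their change in bond order. The calculation also gives a synchronicity of 0.82 at the transition state.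

How high is the saddle point? A convention comes before any energy: energies are given in electronic energy at B3LYP-D3/TZVP in the gas phase, unless something else is named, and a barrier is counted from the separate reactants, each as the data set optimised it on its own. The saddle point and the energies, at B3LYP-D3/TZVP, come from the RGD1 data set, which assigned the saddle point to this reaction with a trained classifier and reports no path followed from it at a DFT level; ours, on the data set's geometries, are the bond orders and charges, at B3LYP-D3(BJ)/def2-SVP. The calculation then gives a barrier of 69.1 kcal/mol in electronic energy at B3LYP-D3/TZVP in the gas phase (above the separate reactants, each as the data set optimised it on its own). Between the two sides it gives a 4.9 kcal/mol reaction energy in electronic energy at B3LYP-D3/TZVP in the gas phase (between the molecules of the two sides, each as the data set optimised it on its own). For the back reaction it gives a 64.2 kcal/mol reverse barrier in electronic energy at B3LYP-D3/TZVP in the gas phase (above the product as the data set optimised it on its own).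

Now item by item. On the height: the blind forecast of 52.0 kcal/mol for the barrier in electronic energy at B3LYP-D3/TZVP in the gas phase (above the separate reactants, each as the data set optimised it on its own) was 17.1 kcal/mol too low. On the position of the saddle point: the blind forecast that the transition state would be late does not hold: the saddle point is central. On the forming bond at C7: the blind forecast of 1.95 Å for C7-O8 at the transition state was 0.24 Å too short. On the breaking bond at C7: the forecast of 2.05 Å for C7-O6 was 0.01 Å too short, which counts as a hit. A second calculation, at the more reliable ωB97M-V/def2-TZVP//B3LYP-D3(BJ)/def2-SVP and with each molecule at its lowest located minimum, gives this step a forward barrier of 78.7 kcal/mol.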